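The cyclopropyl member: `C[C:4]#[CH:1].C1CC1[S:8][OH:9]>>C/[CH:4]=[CH:1]/[S@:8](C1CC1)=[O:9]`

The pentafluorophenyl member: `C[C:4]#[CH:1].Fc1c(F)c(F)c([S:8][OH:9])c(F)c1F>>C/[CH:4]=[CH:1]/[S@:8](c1c(F)c(F)c(F)c(F)c1F)=[O:9]`

As drawn, from left to right, either reaction is a syn addition of a sulfenic acid to an alkyne over five centres, giving the vinyl sulfoxide.

Both reactions use the same alkyne, propyne, `[CH:1]#[C:4]C`, and the same reacting end on the other molecule. In the alkyne, C1 is the terminal carbon and carries a hydrogen, and C4 is the inner carbon and carries the methyl group. The other molecule in each reaction is a sulfenic acid: the sulfur S8 is bonded to the hydroxyl oxygen O9, and O9 carries H9. In both members two bonds form and one breaks: C4-H9 forms, C1-S8 forms and O9-H9 breaks. C4-C1, drawn triple in the alkyne, is drawn double in the product, and the sulfur-oxygen link, drawn single in the acid, is drawn double there.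

The one thing changed is the group on sulfur. The cyclopropyl member has a cyclopropyl group, `[OH:9][S:8]C1CC1`, a saturated ring of three carbons. The pentafluorophenyl member has a pentafluorophenyl group, `[OH:9][S:8]c1c(F)c(F)c(F)c(F)c1F`, a benzene ring of six carbons with fluorine on all five remaining positions. In each member this group is bonded directly to S8, an atom that takes on a new bond, and the link between the group and S8 stays in place throughout. The products are vinyl sulfoxides: S8 bears the group, O9 and C1, and C4 bears the former H9 and the methyl group, with the methyl group and sulfur drawn trans across the double bond.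

All barriers here are electronic energies in the gas phase; one set of geometries, from B3LYP-D3(BJ)/def2-SVP, serves both levels; the zero of both barriers is the separated molecules; which barrier is the lower is said only for gaps over 1.0 kcal/mol.

For the cyclopropyl member the barrier at B3LYP-D3(BJ)/def2-SVP is 11.8 kcal/mol, for the pentafluorophenyl member it is 14.4 kcal/mol: the cyclopropyl member has the lower barrier, by 2.6 kcal/mol.

The cyclopropyl member's barrier stands at 19.0 kcal/mol and the pentafluorophenyl member's at 20.3 kcal/mol at ωB97M-V/def2-TZVP; the gap is 1.3 kcal/mol, and the lower barrier is the cyclopropyl member's.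

Set against B3LYP-D3(BJ)/def2-SVP, ωB97M-V/def2-TZVP moves the cyclopropyl member's barrier by +7.2 kcal/mol and the pentafluorophenyl member's by +5.9 kcal/mol; taken as the pentafluorophenyl member's barrier less the cyclopropyl member's, the gap is +2.6 kcal/mol at B3LYP-D3(BJ)/def2-SVP and +1.3 kcal/mol at ωB97M-V/def2-TZVP, a move of 1.3 kcal/mol.

Among 274 counted pairs that 197 reactions of the class form, a gap moves by 0.3 kcal/mol in the median where a barrier moves by 6.2 kcal/mol (sizes alone), and by 0.8 kcal/mol or less in eight pairs of ten; among the 119 pairs with a called gap at B3LYP-D3(BJ)/def2-SVP the order is the same at ωB97M-V/def2-TZVP for 107, the other way round for none and too close to call for 12; this pair is one of those counted.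

For a further pair of this class, take the gap at B3LYP-D3(BJ)/def2-SVP as the estimate of the gap at ωB97M-V/def2-TZVP, usually to within 0.8 kcal/mol; the barriers themselves move at least twice as far: 6.2 kcal/mol in the median against 0.3 kcal/mol; what is counted is what the change of level does to a pair's gap, not the error of either level.

Worked on this pair: a move of 1.3 kcal/mol, beyond the allowance of 0.8 kcal/mol; the cyclopropyl member has the lower barrier at B3LYP-D3(BJ)/def2-SVP and at ωB97M-V/def2-TZVP alike: the order holds.

How often such an estimate holds was counted on some computed cases of the class; for further cases it may hold less often.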